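Start with the drawing alone, before any number. The reaction as drawn is `C/[N+:2]([O-:6])=[CH:9]/c1ccccc1F.C[C:5]#[C:4]C(F)(F)F>>C[N:2]1[O:6][C:5](C)=[C:4](C(F)(F)F)[C@@H:9]1c1ccccc1F`. C9 carries the fluorophenyl ring, N2 carries a methyl group, and O6 stands on N2. On the alkyne, C5 carries a methyl group and C4 carries the trifluoromethyl group. The second alkyne, `C[C:5]#[C:4]CO`, has a hydroxymethyl group on C4 in its place, and nothing else is changed. The group that varies therefore stands directly on an atom that takes a new bond: C9-C4 forms, O6-C5 forms, and a ring of five atoms closes.

What should that one change do? The forecaster reasoned that the trifluoromethyl group would pull the empty orbital of the alkyne down in energy. It reasoned that an aryl nitrone would be a fairly electron-rich dipole and that this lowered acceptor level would tighten the orbital match. It expected the larger lobe of that orbital to lie on C5, the carbon that O6 would attack. The forecaster judged that the size of the group beside C9 would offset part of the gain. The forecaster thought the hydroxymethyl group would be electronically neutral, and that a weak contact from its hydroxyl to O6 might trim its barrier a little. The forecaster expected the trifluoromethyl member to have the lower barrier, and it guessed a figure for the gap.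

The level is ωB97M-V/def2-TZVP//B3LYP-D3(BJ)/def2-SVP in the gas phase, the energies are given in electronic energy and a barrier is counted from the separated molecules, unless something else is named. The blind forecast that the trifluoromethyl member would have the lower barrier holds: the barrier in electronic energy above the separated molecules at ωB97M-V/def2-TZVP//B3LYP-D3(BJ)/def2-SVP in the gas phase for the hydroxymethyl member, 14.5 kcal/mol, is higher than that for the trifluoromethyl member, 10.1 kcal/mol. On the size of the difference, the blind forecast of 2.5 kcal/mol for the gap by which the trifluoromethyl member would lie below the other, both barriers taken in electronic energy above the separated molecules at ωB97M-V/def2-TZVP//B3LYP-D3(BJ)/def2-SVP in the gas phase, came out 1.9 kcal/mol too small, which counts as a hit.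

How far apart do the two members stand? In the calculation, the barrier in electronic energy above the separated molecules at ωB97M-V/def2-TZVP//B3LYP-D3(BJ)/def2-SVP in the gas phase of the hydroxymethyl member lies 4.4 kcal/mol above that of the trifluoromethyl member. Is that gap tied to one method? The barrier in electronic energy above the separated molecules at B3LYP-D3(BJ)/def2-SVP in the gas phase for the trifluoromethyl member, 5.8 kcal/mol, is lower than that for the hydroxymethyl member, 10.0 kcal/mol.

The two transition states come next. By bond order is meant the Wiberg bond order in the IAO basis, by charge the IAO charge, at B3LYP-D3(BJ)/def2-SVP. How far has each new bond come, and what sits on C9 and O6? The two members are about the same in the share of its change in bond order that C9-C4 has made, the share of its change in bond order that O6-C5 has made, the charge on C9 and the charge on O6, all at the transition state. Within the trifluoromethyl member, O6-C5 and C9-C4 are about equally far along at the transition state of the trifluoromethyl member. Where on the path do the two saddle points stand? The transition state is early in both members.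

What remains to be asked about? C4 carries the varied group, and its charge is the next thing to check. At that atom, the charge on C4 at the transition state of the trifluoromethyl member, -0.20 e, is more negative than that at the transition state of the hydroxymethyl member, -0.14 e. Its partner in the triple bond is C5, and there the charge on C5 at the transition state of the hydroxymethyl member, 0.03 e, is more negative than that at the transition state of the trifluoromethyl member, 0.09 e.

And where does the step end? For the two products, the reaction energy in electronic energy between the separate, relaxed molecules of the two sides at ωB97M-V/def2-TZVP//B3LYP-D3(BJ)/def2-SVP in the gas phase for the hydroxymethyl member, -48.5 kcal/mol, is higher than that for the trifluoromethyl member, -53.2 kcal/mol.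

How does the barrier go with the charge on C5 in this pair?

In this pair the lower barrier in electronic energy above the separated molecules at ωB97M-V/def2-TZVP//B3LYP-D3(BJ)/def2-SVP in the gas phase goes with the more positive charge on C5 at the transition state.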